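Start with what sits on the reacting atoms. In `COC(=O)C[N+:3](=[CH2:9])[O-:5]`, N3 carries the positive charge, a double bond to the methylene carbon C9, the negatively charged oxygen O5, and a methylene arm that ends in a methyl ester group. In `COC(OC)[C:1]#[CH:6]`, the triple bond joins C6, the terminal carbon with its hydrogen, to C1, which bears a carbon with two methoxy groups. Now look at the right-hand side, `COC(=O)C[N:3]1[CH2:9][CH:6]=[C:1](C(OC)OC)[O:5]1`. What has to happen to get there? C9-C6 forms and O5-C1 forms, and a ring of five atoms closes through N3, C9, C6, C1 and O5. C9-N3 drops to a single bond, and C6-C1 is drawn as a double bond in the ring.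

The step drawn here, read from left to right, is a 1,3-dipolar cycloaddition of a nitrone to an alkyne.

So what can you ask of it? How high is the saddle point, how much energy do the two sides differ by, and how do those answers read from one level to another? The saddle point and the minima on both sides were optimised at B3LYP-D3(BJ)/def2-SVP in the gas phase, and every other level here is a single point on those geometries.

What follows is electronic energy at B3LYP-D3(BJ)/def2-SVP in the gas phase, with each barrier counted from the separated molecules, wherever nothing else is named. The calculation gives a barrier of 2.3 kcal/mol in electronic energy above the separated molecules at B3LYP-D3(BJ)/def2-SVP in the gas phase and a -56.8 kcal/mol reaction energy in electronic energy between the separate, relaxed molecules of the two sides at B3LYP-D3(BJ)/def2-SVP in the gas phase.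

Keep the functional and swap the basis set. What do you see? From B3LYP-D3(BJ)/def2-SVP to B3LYP-D3(BJ)/6-31G(d)//B3LYP-D3(BJ)/def2-SVP the barrier, counted from the separated molecules, moves by 0.6 kcal/mol: the two values count as about the same; both barriers are in electronic energy in the gas phase. For the two sides, you get a -58.6 kcal/mol reaction energy in electronic energy between the separate, relaxed molecules of the two sides at B3LYP-D3(BJ)/6-31G(d)//B3LYP-D3(BJ)/def2-SVP in the gas phase. Here the saddle point carries a barrier of 1.7 kcal/mol in electronic energy above the separated molecules at B3LYP-D3(BJ)/6-31G(d)//B3LYP-D3(BJ)/def2-SVP in the gas phase and a barrier of 13.5 kcal/mol in electronic energy above the complex of the two partners at B3LYP-D3(BJ)/6-31G(d)//B3LYP-D3(BJ)/def2-SVP in the gas phase. One caution: in a basis of this size each partner borrows the other's basis functions once the two are close, which lowers the complex and the transition state by a few kcal/mol against the separated molecules (basis-set superposition).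

Keep that functional once more and take the third basis set. What does the saddle point carry now? You get a barrier of 8.2 kcal/mol in electronic energy above the separated molecules at B3LYP-D3(BJ)/def2-TZVP//B3LYP-D3(BJ)/def2-SVP in the gas phase. How far is that from the starting value? From B3LYP-D3(BJ)/def2-SVP to B3LYP-D3(BJ)/def2-TZVP//B3LYP-D3(BJ)/def2-SVP the barrier, counted from the separated molecules, rises by 5.9 kcal/mol; both barriers are in electronic energy in the gas phase. The two sides stand apart by a -47.0 kcal/mol reaction energy in electronic energy between the separate, relaxed molecules of the two sides at B3LYP-D3(BJ)/def2-TZVP//B3LYP-D3(BJ)/def2-SVP in the gas phase.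

Next comes a different functional. The saddle point now has a barrier of 5.0 kcal/mol in electronic energy above the separated molecules at M06-2X/6-31G(d)//B3LYP-D3(BJ)/def2-SVP in the gas phase, and the two sides show a -62.9 kcal/mol reaction energy in electronic energy between the separate, relaxed molecules of the two sides at M06-2X/6-31G(d)//B3LYP-D3(BJ)/def2-SVP in the gas phase. And the shift? From B3LYP-D3(BJ)/def2-SVP to M06-2X/6-31G(d)//B3LYP-D3(BJ)/def2-SVP the barrier, counted from the separated molecules, rises by 2.7 kcal/mol; both barriers are in electronic energy in the gas phase.

One more functional remains, with two basis sets, so take them one after the other. The calculation yields a barrier of 9.3 kcal/mol in electronic energy above the separated molecules at ωB97X-D/6-311+G(d,p)//B3LYP-D3(BJ)/def2-SVP in the gas phase and a -53.4 kcal/mol reaction energy in electronic energy between the separate, relaxed molecules of the two sides at ωB97X-D/6-311+G(d,p)//B3LYP-D3(BJ)/def2-SVP in the gas phase. What is the shift here? From B3LYP-D3(BJ)/def2-SVP to ωB97X-D/6-311+G(d,p)//B3LYP-D3(BJ)/def2-SVP the barrier, counted from the separated molecules, rises by 7.0 kcal/mol; both barriers are in electronic energy in the gas phase.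

Now the last level. Here you find a barrier of 11.1 kcal/mol in electronic energy above the separated molecules at ωB97X-D/def2-TZVP//B3LYP-D3(BJ)/def2-SVP in the gas phase and a -52.5 kcal/mol reaction energy in electronic energy between the separate, relaxed molecules of the two sides at ωB97X-D/def2-TZVP//B3LYP-D3(BJ)/def2-SVP in the gas phase. And its shift? From B3LYP-D3(BJ)/def2-SVP to ωB97X-D/def2-TZVP//B3LYP-D3(BJ)/def2-SVP the barrier, counted from the separated molecules, rises by 8.8 kcal/mol; both barriers are in electronic energy in the gas phase.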